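`C[c:4]1[n:1][n:8][n:9](-c2cccc(-c3ccoc3)c2)[n:7]1`

Start with what sits on the ring atoms: C4 carries a methyl group, and N9 carries an aryl group, a phenyl ring with a furan ring at the position meta to N9, joined through a furan carbon that is not bonded to the furan oxygen. N1, N8 and N7 carry no substituent. N1 and N7 are the two ring neighbours of C4, while N8 and N7 are the two ring neighbours of N9. Written with labels, the step is `C[c:4]1[n:1][n:8][n:9](-c2cccc(-c3ccoc3)c2)[n:7]1>>C[C:4]#[N+:7][N-:9]c1cccc(-c2ccoc2)c1.[N:1]#[N:8]`. The step drawn here, read from left to right, is a loss of dinitrogen from a 2,5-disubstituted tetrazole to a nitrile imine.

The reactant is one neutral molecule with no formal charges. Its central ring has five members, one carbon and four nitrogens, and running round it gives C4, N1, N8, N9, N7 and back to C4. The phenyl and furan rings stay intact on both sides of the arrow, and the methyl and aryl groups each stay on the atom that carried them in the reactant.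

Two ring bonds break: C4-N1 breaks, and N9-N8 breaks. Cutting both divides the central ring into a two-atom fragment, N1 and N8, and a three-atom fragment, C4, N7 and N9. In the two-atom fragment, N8-N1 rises to a triple bond, giving free dinitrogen. The three-atom fragment opens into a chain that runs from the methyl group through C4, N7 and N9 to the aryl group. In that chain, C4-N7 rises to a triple bond, N7 bears a formal positive charge and N9 bears a formal negative charge. The central ring is gone, and one molecule has become two.

Both barriers are electronic energies in the gas phase, counted from the minimum at the reactant end of the path, on geometries from B3LYP-D3(BJ)/def2-SVP. At B3LYP-D3(BJ)/def2-SVP this step's barrier is 39.4 kcal/mol, at ωB97M-V/def2-TZVP 46.9 kcal/mol: a move by +7.5 kcal/mol. In its class, 40 steps computed alike, the same change comes to +7.5 kcal/mol in the median and to between +7.2 kcal/mol and +7.8 kcal/mol in eight of ten: this step lies inside that span. What to allow for on a next step of this class computed alike: 0.3 kcal/mol around the barrier at B3LYP-D3(BJ)/def2-SVP with the class's median added, as in eight of ten or more of these steps. On this step itself 39.4 kcal/mol with the median added gives 46.9 kcal/mol, 0.0 kcal/mol from the 46.9 kcal/mol at ωB97M-V/def2-TZVP: within that allowance.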